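The chloro member is `C[C:9](Cl)=[C:6]=O.FC(F)[CH:7]=[O:3]>>C[C@@:9]1(Cl)[C:6](=O)[O:3][C@H:7]1C(F)F`, and the ethyl member is `CC[C:9](C)=[C:6]=O.FC(F)[CH:7]=[O:3]>>CC[C@@:9]1(C)[C:6](=O)[O:3][C@@H:7]1C(F)F`. One class holds both reactions shown: taken from left to right as drawn, either one is a [2+2] cycloaddition of a ketene with a carbonyl compound to a beta-lactone.

The single change between the two structures is the group on C9: a chlorine atom in the chloro member, an ethyl group in the ethyl member. On the left-hand side of each reaction stand two separate molecules. One is a ketene, in which C9 is doubly bonded to C6 and C6 is doubly bonded to an oxygen atom; C9 also carries a methyl group and the varied group. The other is an aldehyde, whose C7 is doubly bonded to O3 and carries a hydrogen atom and a difluoromethyl group. On the right-hand side of each reaction stands one molecule with a four-membered ring, one ring member being oxygen. The ring runs through C9, C7, O3 and C6. The new bonds are C9-C7 and C6-O3. C9-C6 drops to a single bond, and C7-O3 drops to a single bond. The varied group sits directly on C9 on both sides, an atom whose bonds change: on the ketene carbon at the left, on a ring carbon at the right. The ethyl group is joined there through its methylene carbon, and its methyl end lies one bond beyond that carbon.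

Lower means more negative or less positive, and a lower member is named only where the two differ by more than 1.0 kcal/mol; neither the kind of energy nor the medium changes: each number is an electronic reaction energy in the gas phase; for both members the reaction energy is taken between the separate, relaxed molecules of the two sides, right-hand side less left-hand side; reactants and products keep the structures optimised at B3LYP-D3(BJ)/def2-SVP, at whichever level their energy is computed. Taken at B3LYP-D3(BJ)/def2-SVP, the reaction energy is -42.7 kcal/mol in the chloro member's case and -40.4 kcal/mol in the ethyl member's: a difference of 2.3 kcal/mol, and the chloro member lies lower. At ωB97M-V/def2-TZVP, -42.1 kcal/mol is computed as the reaction energy of the chloro member, -40.9 kcal/mol as that of the ethyl member: a difference of 1.2 kcal/mol, and the chloro member lies lower. Run the ethyl member's reaction forwards and the chloro member's backwards, on paper: the energy of that exchange is the ethyl member's reaction energy less the chloro member's. The step from B3LYP-D3(BJ)/def2-SVP to ωB97M-V/def2-TZVP changes the reaction energy of the chloro member by +0.6 kcal/mol and that of the ethyl member by -0.5 kcal/mol; the difference between the two changes by 1.1 kcal/mol, from +2.3 kcal/mol to +1.2 kcal/mol. For this class the count runs over 461 pairs, which draw on 357 reactions: a reaction energy shifts by 0.8 kcal/mol in the median, a difference by 0.4 kcal/mol (sizes only); eight in ten differences change by 0.9 kcal/mol at most; of 393 pairs with a lower member at B3LYP-D3(BJ)/def2-SVP, that member is still the lower at ωB97M-V/def2-TZVP in 382, the other one in none, and the call is too close in 11; this pair was itself counted. On a further pair from this class, take the difference at ωB97M-V/def2-TZVP to be its value at B3LYP-D3(BJ)/def2-SVP: within 0.9 kcal/mol of that value eight times out of ten; of the 393 ranked pairs the ranking survives in 382; one reaction energy alone shifts by 0.8 kcal/mol in the median, at least double the 0.4 kcal/mol of a difference; what is measured is the change of level, not the error of either level. For this pair the rule is off by 1.1 kcal/mol, a miss outside the 0.9 kcal/mol that covers eight pairs in ten; the chloro member stays the lower member, at B3LYP-D3(BJ)/def2-SVP and at ωB97M-V/def2-TZVP.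

How often such an estimate holds was counted on some computed cases of the class; for further cases it may hold less often.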